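Notes to self, the step as drawn: `C(CCn1cc(C#CC2CC2)c(=O)[nH]c1=O)(C[OH:8])CO.[C:9](=O)(C(C)C)[n+:1]1ccc(cc1)N1CCCC1.C(C)(C)C([O-:7])=O>>n1(CC[C@H](CO)C[O:8][C:9](C(C)C)=O)cc(c(=O)[nH]c1=O)C#CC1CC1.[OH:7]C(C(C)C)=O.N1(CCCC1)c1cc[n:1]cc1`.

At the sight of these structures the forecaster pictured a tight ion pair of the isobutyrate and the cationic acyl unit. The forecaster was shown the drawings, the changing bonds, the method and what was asked, but no number. The forecaster reasoned that the barrier should come from reorganising that pair. The carbonyl at C9 would have to pyramidalise and lose conjugation, and the alcohol oxygen O8 would have to approach it. The forecaster argued that the carboxylate should make O8 much more nucleophilic as the proton shifted. The forecaster judged the pyridinium nitrogen N1 an excellent leaving group, but it thought that the pyrrolidino group would strengthen the C9-N1 bond and make the cation less electrophilic. From these points the forecaster inferred a figure for the barrier.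

For the transition state the forecaster pictured a tetrahedral arrangement at C9. It expected C9-N1 to be stretched, since a tetrahedral carbon should weaken the bond to the cationic ring. It expected O8-C9 to be short of a van der Waals contact but longer than the final ester bond.

The step is an acyl transfer from an acyl pyridinium ion to an alcohol, with a carboxylate taking the proton.

Reading the drawing again: O8 sits on one of the two hydroxymethyl arms of the substrate. C9 is the carbonyl carbon of the isobutyryl pyrrolidinopyridinium and is bonded to the positively charged ring nitrogen N1. O7 is an oxygen of the isobutyrate, which bears the negative charge. Between the two sides of the reaction O8-C9 forms and H8-O7 forms, while C9-N1 breaks and O8-H8 breaks.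

Both geometries and energies stem from OrbMol v2 (a neural network potential). The potential approximates ωB97M-V/def2-TZVPD. Electronic energies were corrected by a small network taught on related steps at the potential's target DFT level. For the energies, the scale is gas-phase electronic energy, from the minimum on the reactant side; at the start of the path the molecules lie together as one complex.

The step as a whole has a reaction energy that comes to -18.2 kcal/mol between the path's two minima, with the products still together as one complex. The transition state comes with a 4.8 kcal/mol barrier, and the blind forecast of 12.0 kcal/mol for the barrier proved 7.2 kcal/mol too high. The barrier starts from a single conformer and arrangement of the partners, and a lower one may exist.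

Now the geometry. The bond orders are Wiberg values, taken from GFN2-xTB. Around the proton the optimised structures have O8-H8 measuring 1.00 Å at the reactant end and O8-H8 at 1.14 Å at the saddle point. On the isobutyrate side come H8-O7 at 1.28 Å at the saddle and H8-O7 at 0.98 Å at the product end of the path. In bond orders, the proton's two partners show O8-H8 with a bond order of 0.46 at the transition state and H8-O7 with a bond order of 0.35. The two partners of C9 show C9-N1 with a bond order of 0.79 and O8-C9 with a bond order of 0.40.

On the ring side the computation yields a C9-N1 separation of 1.48 Å in the path's first minimum and C9-N1 at 1.55 Å at the saddle point. The forecast of 1.80 Å for C9-N1 was 0.25 Å too long. On the alcohol side stand O8-C9 at 1.37 Å at the end of the path and O8-C9 at 1.83 Å in the transition structure. The forecast of 1.70 Å for O8-C9 came out 0.13 Å too short. Zero-point energy is left out of the electronic energies, and a hydrogen moves in this step. At the end of this path the pyridine has left the carbon; a shallow tetrahedral adduct on the way is not ruled out at the reference level.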